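`C[Si](C)(C)C[C@H:2]1[CH:9]=[CH:8][CH2:5]1`

Which bonds are made and broken among C2, C5, C8 and C9 in `C[Si](C)(C)C[C@H:2]1[CH:9]=[CH:8][CH2:5]1>>C[Si](C)(C)C/[CH:2]=[CH:9]/[CH:8]=[CH2:5]`, and what barrier does the step have? The step drawn here, read from left to right, is an electrocyclic ring opening of a cyclobutene. C2-C5 breaks. The two double bonds of the product are made on atom pairs that are already joined: C2-C9 rises to a double bond, and C8-C5 rises to a double bond. C9-C8, the double bond of the reactant, drops to a single bond. All four of these bonds lie among the same four carbon atoms, and the step joins no pair of atoms that was unbonded in the reactant.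

The reactant `C[Si](C)(C)C[C@H:2]1[CH:9]=[CH:8][CH2:5]1` is a cyclobutene with one substituent. Its ring holds four carbon atoms, joined in the sequence C2, C9, C8, C5 and back to C2. C9 and C8 are the two alkene carbons, and each bears one hydrogen. C5 is a ring methylene with two hydrogens and no substituent. C2 is the one stereocentre of the molecule: it bears one hydrogen and, outside the ring, a trimethylsilylmethyl group, which is a methylene carbon attached to a silicon atom carrying three methyl groups. The silicon is bonded to none of the four reacting atoms, and every bond of this group stays as drawn.

The product `[CH2:5]=[CH:8]/[CH:9]=[CH:2]/C[Si](C)(C)C` is an open-chain conjugated diene. The new double bond C2-C9 is drawn trans, and C2 now bears one hydrogen and the trimethylsilylmethyl group. The new double bond C8-C5 ends the chain, with C5 as a terminal methylene.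

Both barriers are electronic energies in the gas phase, counted from the reactant at its lowest located minimum, on geometries from B3LYP-D3(BJ)/def2-SVP. -2.1 kcal/mol: by so much this step's barrier moves from B3LYP-D3(BJ)/def2-SVP, 30.3 kcal/mol, to B3LYP-D3(BJ)/def2-TZVP, 28.2 kcal/mol. The 208 steps of its class computed alike show -2.1 kcal/mol in the median for that change, eight of ten between -2.4 kcal/mol and -1.6 kcal/mol: this step lies inside that span. What to allow for on a next step of this class computed alike: 0.5 kcal/mol around the barrier at B3LYP-D3(BJ)/def2-SVP with the class's median added, as in eight of ten or more of these steps. For this step too the sum came within the allowance: 28.2 kcal/mol, 0.0 kcal/mol from its barrier at B3LYP-D3(BJ)/def2-TZVP.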